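What is the barrier of this step, when one saddle point can be quoted as several different numbers? Begin with the ring of atoms in which the bonds change, and read it off the reaction as drawn: `CC(=O)/[CH:5]=[S+:9]/[O-:8].C[C:2](C)=[CH:3]CC#N>>CC(=O)[C@@H:5]1[S:9][O:8][C@H:3](CC#N)[C:2]1(C)C`. Five atoms make up that ring: C5, S9, O8, C3 and C2. On the left, C5 carries the acetyl group and is double-bonded to S9, which is bonded to O8; in the alkene, C2 carries two methyl groups and C3 the cyanomethyl group. Two bonds form in this step. The new bond C5-C2 and the new bond O8-C3 close the ring. C5-S9 drops to a single bond, and C2-C3 drops to a single bond. The saddle point is endo, with the acetyl carbonyl group s-trans to the reacting C5-S9 double bond.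

The step drawn here, read from left to right, is a 1,3-dipolar cycloaddition of a sulfine (a thiocarbonyl oxide) to an alkene. This sulfine has two forms, and this step starts from the one with the larger group on carbon across from the oxygen; its barrier and reaction energy count from that form alone.

Three questions stand open. How high is the saddle point above the separated molecules? How does that height move from one kind of energy to the next? And what do other levels of theory give on the same structures?

The bare electronic energy is the place to start. What follows is electronic energy at ωB97M-V/def2-TZVP on geometries from B3LYP-D3(BJ)/def2-SVP in the gas phase, with each barrier counted from the separated molecules, wherever nothing else is named. On that footing the step has a 19.3 kcal/mol barrier in electronic energy above the separated molecules at ωB97M-V/def2-TZVP//B3LYP-D3(BJ)/def2-SVP in the gas phase. Take in the zero-point energy, and the calculation arrives at a 21.0 kcal/mol barrier in electronic energy with zero-point energy above the separated molecules at ωB97M-V/def2-TZVP//B3LYP-D3(BJ)/def2-SVP in the gas phase. Enthalpy comes next, with a 20.2 kcal/mol barrier in enthalpy above the separated molecules at ωB97M-V/def2-TZVP//B3LYP-D3(BJ)/def2-SVP in the gas phase.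

The last kind of energy is the quantity that enters the rate constant: the height of the saddle point with the thermal motions of each species counted in, at a chosen standard state. For this step, the calculation finds a 35.5 kcal/mol barrier in free energy (harmonic, 1 atm) above the separated molecules at ωB97M-V/def2-TZVP//B3LYP-D3(BJ)/def2-SVP in the gas phase. Treating the low modes after Grimme brings a 35.8 kcal/mol barrier in free energy (low modes after Grimme, 1 atm) above the separated molecules at ωB97M-V/def2-TZVP//B3LYP-D3(BJ)/def2-SVP in the gas phase. A change of standard state leads to a 33.6 kcal/mol barrier in free energy (harmonic, 1 M) above the separated molecules at ωB97M-V/def2-TZVP//B3LYP-D3(BJ)/def2-SVP in the gas phase, and with the low modes after Grimme to a 33.9 kcal/mol barrier in free energy (low modes after Grimme, 1 M) above the separated molecules at ωB97M-V/def2-TZVP//B3LYP-D3(BJ)/def2-SVP in the gas phase.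

Next comes the level of theory. Keeping the structures of the saddle point and of the minima on both sides as B3LYP-D3(BJ)/def2-SVP gave them, the barrier in electronic energy above the separated molecules in the gas phase is 7.0 kcal/mol at B3LYP-D3(BJ)/def2-SVP, 10.8 kcal/mol at M06-2X/6-31G(d), 13.3 kcal/mol at ωB97X-D/def2-SVP, 22.2 kcal/mol at ωB97X-D/def2-TZVP and 19.3 kcal/mol at ωB97M-V/def2-TZVP. Each of the other levels can also be set against the one that produced the geometries. With B3LYP-D3(BJ)/def2-SVP as the reference, M06-2X/6-31G(d)//B3LYP-D3(BJ)/def2-SVP gives a barrier, counted from the separated molecules, that is 3.8 kcal/mol higher, in electronic energy in the gas phase. With B3LYP-D3(BJ)/def2-SVP as the reference, ωB97X-D/def2-SVP//B3LYP-D3(BJ)/def2-SVP gives a barrier, counted from the separated molecules, that is 6.3 kcal/mol higher, in electronic energy in the gas phase. With B3LYP-D3(BJ)/def2-SVP as the reference, ωB97X-D/def2-TZVP//B3LYP-D3(BJ)/def2-SVP gives a barrier, counted from the separated molecules, that is 15.2 kcal/mol higher, in electronic energy in the gas phase.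

Where does the step lead? The path ends with a reaction energy that comes to -34.2 kcal/mol in electronic energy between the minima at the two ends of the path at B3LYP-D3(BJ)/def2-SVP in the gas phase. The same path shows a reaction energy that comes to -30.9 kcal/mol in electronic energy between the minima at the two ends of the path at ωB97M-V/def2-TZVP//B3LYP-D3(BJ)/def2-SVP in the gas phase.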